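`CC(C)(C)/[CH:1]=[CH:6]\[CH2:9][N:3]=[N+:4]=[N-:7]>>CC(C)(C)[C@H:1]([CH:6]=[CH2:9])[N:7]=[N+:4]=[N-:3]`

`c1ccc(/[CH:1]=[CH:6]\[CH2:9][N:3]=[N+:4]=[N-:7])nc1>>c1ccc([C@@H:1]([N:7]=[N+:4]=[N-:3])[CH:6]=[CH2:9])nc1`

Each of the two reactions drawn here, read from left to right, is a [3,3]-sigmatropic shift of an allylic azide (Winstein rearrangement).

The single change between the two structures is the group on C1: a tert-butyl group in the tert-butyl member, and in the 2-pyridyl member a six-membered ring with one nitrogen atom, attached to C1 through the ring carbon next to that nitrogen. The rest of the two reactants is drawn alike. Each is an allylic azide on a three-carbon chain: C1 is doubly bonded to C6, C6 is singly bonded to the methylene carbon C9, and C9 carries the azide through N3, with N4 in the middle of the azide and N7 at its free end. In both reactions the bond N7-C1 forms and the bond N3-C9 breaks. C9-C6 rises to a double bond and C6-C1 drops to a single bond. The varied group stands directly on C1, an atom that gains a bond, and C6 separates C1 from C9. Each product is an isomer of its reactant: C1 bears a hydrogen, the varied group, the azide through N7 and a vinyl group made of C6 and C9, and N3 stands at the free end of the azide. C1 is a stereocentre in each product, drawn as a single enantiomer.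

Both media are asked on one set of geometries, optimised in the gas phase; the kind of energy and the level stay the same throughout: electronic energy, at B3LYP-D3(BJ)/def2-SVP; for either member a barrier is the height above the reactant at its lowest located minimum; no lower barrier is named where the two lie within 1.0 kcal/mol.

In the gas phase, the tert-butyl member has a barrier of 24.3 kcal/mol and the 2-pyridyl member one of 26.5 kcal/mol; the gap is 2.2 kcal/mol, and the lower barrier is the tert-butyl member's.

The tert-butyl member comes to a barrier of 22.8 kcal/mol in a conductor-like polarizable continuum model of acetonitrile, the 2-pyridyl member to one of 24.7 kcal/mol; the gap is 1.9 kcal/mol, and the lower barrier is the tert-butyl member's.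

With the change of medium the tert-butyl member's barrier moves by -1.5 kcal/mol and the 2-pyridyl member's by -1.8 kcal/mol; the 2-pyridyl member's barrier less the tert-butyl member's makes a gap of +2.2 kcal/mol before the change and of +1.9 kcal/mol after, a move of 0.3 kcal/mol.

For the 106 pairs counted in this class, which 82 reactions make up, the sizes of the moves have these medians: 1.6 kcal/mol for a barrier, 1.3 kcal/mol for a gap; for eight of ten gaps the move is 1.9 kcal/mol or less; among the 92 pairs with a called gap in the gas phase the order is the same in the conductor-like model of acetonitrile for 88, the other way round for none and too close to call for 4; this pair is among those counted.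

With a further pair of the class in view, take the gap in the gas phase as the estimate of the gap in the conductor-like model of acetonitrile, usually to within 1.9 kcal/mol; against a gap's 1.3 kcal/mol, a barrier's own median move is 1.6 kcal/mol: more, but not twice as much; the 1.9 kcal/mol comes from the spread of the gaps' moves and holds nothing of the error of the continuum model.

With 0.3 kcal/mol, the move of this pair's gap lies within the 1.9 kcal/mol that eight of ten keep; the tert-butyl member has the lower barrier in the gas phase and in the conductor-like model of acetonitrile alike: the order holds.

How often such an estimate holds was counted on some computed cases of the class; for further cases it may hold less often.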